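`C/[CH:7]=[C:1](/C)[O:3][C:6](N)=O`

A methyl group sits on each carbon of the alkene, C1 and C7, and C7 also carries a hydrogen, while C1 holds the oxygen O3, which links on to the carbonyl carbon C6 of a carbamate: `C/[CH:7]=[C:1](/C)[O:3][C:6](N)=O>>C[CH:7]([C:6](N)=O)[C:1](C)=[O:3]`. This step is classed by the bonds that change in it: a carbon-carbon bond forms, a carbon-oxygen bond breaks, a carbon-oxygen single bond becomes a double bond and a carbon-carbon double bond becomes a single bond; the other members are steps that start from one molecule, taken from a public data set and computed anew, that share this pattern. The sorting looks at the changing bonds and at which of them share an atom, at nothing beyond in the molecule; the members hold up to 10 non-hydrogen atoms. The starting material is an enol carbamate. Besides O3, C6 bears an amino group and a doubly bonded oxygen, so two heteroatoms and a carbonyl oxygen surround that carbon. As drawn, C7 and C6 share no bond: they stand at the two ends of the chain C7, C1, O3, C6. In this step the carbamoyl group passes from oxygen to carbon. C6-O3 breaks and the new bond C6-C7 forms, while C1-O3 rises to a double bond and C1-C7 drops to a single bond. At the saddle point, C1, O3, C6 and C7 make up a ring of four atoms. The product is a beta-keto amide: O3 is now a ketone oxygen on C1, C6 is now the carbonyl carbon of a primary amide, and C7 is a saturated carbon bearing both carbonyl carbons, its methyl group and its hydrogen. Electronic energies in the gas phase, barriers from the minimum at the reactant end of the path; both levels on geometries from B3LYP-D3(BJ)/def2-SVP. This step's barrier is 63.1 kcal/mol at B3LYP-D3(BJ)/def2-SVP and 64.8 kcal/mol at ωB97M-V/def2-TZVP: it moves by +1.7 kcal/mol. Its class, 82 steps computed alike, has a median of +1.4 kcal/mol for that change, with eight of ten from -0.2 kcal/mol to +2.8 kcal/mol: this step lies inside that span. The class's median move, +1.4 kcal/mol, is smaller than the allowance, so it is the allowance that counts; for a next step computed alike expect the barrier at ωB97M-V/def2-TZVP within 1.6 kcal/mol of its barrier at B3LYP-D3(BJ)/def2-SVP plus the class's median: of the steps counted, eight of ten or more bear that out. Left as it stands, this step's 63.1 kcal/mol at B3LYP-D3(BJ)/def2-SVP lies 1.7 kcal/mol from its barrier at ωB97M-V/def2-TZVP; the sum with the median, 64.5 kcal/mol, is 0.3 kcal/mol off, within the allowance. This step belongs to the 82 steps counted.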